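The forecaster thought of a dipole meeting an alkene as soon as it saw the two drawings. Let me lay the structures out for myself. Partner A is `[CH2:6]=[N+:4]([O-:8])C1CC1`, which bears N4, C6 and O8, and partner B is `[CH2:5]=[CH:7]C(=O)C(F)(F)F`, which bears C5 and C7. In partner A the nitrogen N4 carries a cyclopropyl ring, a formal positive charge, a double bond to the methylene carbon C6 and the negatively charged oxygen O8. In partner B the terminal methylene carbon C5 is doubly bonded to C7. C7 carries the ketone group, and the ketone carries the trifluoromethyl group. The product is `O=C([C@H:7]1[CH2:5][CH2:6][N:4](C2CC2)[O:8]1)C(F)(F)F`. I read off what must happen. C6-C5 forms. O8-C7 forms. C6-N4 drops to a single bond. C5-C7 drops to a single bond. The reacting atoms make a ring of five atoms at the transition state, and the approach is endo with the enone s-cis.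

Now the reasoning from the drawings alone. The forecaster reasoned that the trifluoromethyl ketone would pull electrons strongly out of the alkene. It reasoned that the filled orbital of the dipole would talk mainly to the empty orbital of the alkene. The forecaster judged the methylene end of the dipole to be open and the cyclopropyl group to be small and somewhat donating. On those arguments the barrier was expected to be low for a cycloaddition of this type. The forecaster argued that the empty orbital of the alkene would be largest on the terminal carbon. The carbon-carbon bond should therefore form ahead, and the oxygen-carbon bond should stay the longer of the two. The ring closure was expected to release much energy, so the forecaster concluded that the transition state would be early, with both new bonds still long.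

I turn to the optimised saddle point and take the carbon-carbon contact as my opening question. The geometry has a C6-C5 distance of 2.02 Å at the transition state. The forecast of 2.20 Å for C6-C5 came out 0.18 Å too long. Next the oxygen end of the dipole. Here I find an O8-C7 distance of 2.38 Å. On this second contact, the forecast of 2.50 Å for O8-C7 came out 0.12 Å too long, which counts as a hit.

Lengths are one measure. I also want to know how far the bonding itself has come. A convention is needed: charges are IAO charges and bond orders are Wiberg bond orders in the IAO basis, at B3LYP-D3(BJ)/def2-SVP. With that fixed, C6-C5 stands at 49% of its change in bond order at the transition state, and O8-C7 stands at 20% of its change in bond order. For the pair, the two forming bonds have made 34% of their change in bond order on average. As to where the saddle point lies on the path, the blind forecast that the transition state would be early holds: the saddle point is early.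

Only the height is left. I fix the convention before I name any energy: what follows is electronic energy at M06-2X/def2-TZVP on geometries from B3LYP-D3(BJ)/def2-SVP in the gas phase wherever nothing else is named, with each barrier counted from the complex of the two partners. How does the choice of functional bear on the answer? I check one other functional. It yields a barrier in electronic energy above the complex of the two partners at ωB97X-D/def2-TZVP//B3LYP-D3(BJ)/def2-SVP in the gas phase that comes to 11.8 kcal/mol. Then the reference value. The climb from the complex to the saddle point is a barrier in electronic energy above the complex of the two partners at M06-2X/def2-TZVP//B3LYP-D3(BJ)/def2-SVP in the gas phase that comes to 13.3 kcal/mol. The blind forecast of 9.0 kcal/mol for the barrier in electronic energy above the complex of the two partners at M06-2X/def2-TZVP//B3LYP-D3(BJ)/def2-SVP in the gas phase came out 4.3 kcal/mol too low.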